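`C[C:1]#[N+:4][O-:6].C/[CH:7]=[CH:2]\CO>>C[C:1]1=[N:4][O:6][C@H:2](CO)[C@@H:7]1C` and `C[C:1]#[N+:4][O-:6].CO/[CH:2]=[CH:7]\C>>CO[C@@H:2]1[O:6][N:4]=[C:1](C)[C@@H:7]1C`.

The two reactions shown share their class: either one, taken from left to right as drawn, is a 1,3-dipolar cycloaddition of a nitrile oxide to an alkene.

Only the group on C2 differs: hydroxymethyl in the hydroxymethyl member, methoxy in the methoxy member. Each left-hand side holds the nitrile oxide, with C1 bonded to N4 and N4 to O6, and an alkene with its double bond between C2 and C7. Each right-hand side holds one five-membered ring of C1, N4, O6, C2 and C7. The ring has two bonds that the left-hand side lacks, C1-C7 and O6-C2. C1-N4, triple on the left, is double on the right, and C7-C2 drops to a single bond. The formal charges on N4 and O6 are gone. On both sides the changed group sits on C2, an atom whose bonds change: on an alkene carbon at the left, on the ring carbon bonded to O6 at the right. Its atom on C2 is carbon in the hydroxymethyl member and oxygen in the methoxy member.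

Neither the kind of energy nor the medium changes: each number is an electronic reaction energy in the gas phase; lower means further towards the negative; at 1.0 kcal/mol or less apart, two reaction energies are too close to call; one definition serves both members: right-hand side less left-hand side, taken between the separate, relaxed molecules of the two sides; structures are not part of the comparison: reactants and products are those optimised at B3LYP-D3(BJ)/def2-SVP for both levels. At B3LYP/def2-SVP the hydroxymethyl member shows a reaction energy of -39.8 kcal/mol, the methoxy member one of -40.9 kcal/mol; the methoxy member's reaction energy is the lower of the two, by 1.1 kcal/mol. At B3LYP-D3(BJ)/def2-SVP the reaction energy of the hydroxymethyl member is -46.8 kcal/mol and that of the methoxy member -47.3 kcal/mol, 0.5 kcal/mol from each other: no lower member is named. The difference, the methoxy member's reaction energy less the hydroxymethyl member's, is itself a reaction energy: that of a formal exchange, the methoxy member's reaction run forwards and the hydroxymethyl member's run backwards. The hydroxymethyl member's reaction energy shifts by -7.0 kcal/mol between B3LYP/def2-SVP and B3LYP-D3(BJ)/def2-SVP; the methoxy member's shifts by -6.4 kcal/mol: the difference goes from -1.1 kcal/mol to -0.5 kcal/mol, a change of 0.6 kcal/mol. In this class, where 865 pairs of 961 reactions are counted, 0.6 kcal/mol is the median size of a difference's change, 7.4 kcal/mol that of a reaction energy's shift; in eight pairs out of ten the change is 1.3 kcal/mol or less; a lower member is named at B3LYP/def2-SVP in 597 pairs; at B3LYP-D3(BJ)/def2-SVP that member stays lower in 528, gives way in 8, and the call is too close in 61; this pair is part of that count. Given a further pair from this class, take the difference as it stands at B3LYP/def2-SVP and use that value at B3LYP-D3(BJ)/def2-SVP: eight pairs out of ten stay within 1.3 kcal/mol; the lower member stays the lower in 528 of 597 pairs that can be ranked; for a single reaction energy the median shift is 7.4 kcal/mol, two times the difference's 0.6 kcal/mol or more; the 1.3 kcal/mol reflects how the differences scatter, not how accurate either level is. In this pair the difference changes by 0.6 kcal/mol, within the rule's 1.3 kcal/mol; the methoxy member lies lower at B3LYP/def2-SVP, while at B3LYP-D3(BJ)/def2-SVP no lower member can be named.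

How often such an estimate holds was counted on some computed cases of the class; for further cases it may hold less often.

For steps of this kind the more reliable ωB97M-V/def2-TZVP puts the reaction energy about 7 kcal/mol lower than B3LYP-D3(BJ)/def2-SVP does.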